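The forecaster could see the two structures, the bonds that change, the level and the medium; it could see no number from the calculation, neither an energy nor a distance.

The reaction as drawn is `FC(F)(F)[C:4]([CH:10]=[C:9]=[O:5])=[O:7].C[C:8](CF)=[O:3]>>C[C@@:8]1(CF)[O:7][C:4](C(F)(F)F)=[CH:10][C:9](=[O:5])[O:3]1`. As drawn, from left to right, this step is a [4+2] cycloaddition of an alpha-oxoketene with a carbonyl compound to a 1,3-dioxin-4-one. Partner A is `[O:5]=[C:9]=[CH:10][C:4](=[O:7])C(F)(F)F`, which bears C4, O5, O7, C9 and C10, and partner B is `C[C:8](=[O:3])CF`, which bears O3 and C8.

Reading the drawing, C9 in partner A is double bonded to O5 and joined through C10 to C4. C10 carries one hydrogen, and C4 bears the trifluoromethyl group and the acyl oxygen O7. Partner B is a ketone: C8 carries O3, a methyl group and a fluoromethyl group. Two bonds form, O7-C8 and C9-O3. In the drawn product C8-O3, O7-C4 and C10-C9 each drop to a single bond, and C4-C10 rises to a double bond. The product carries a six-membered ring.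

The forecaster reasoned that the lone pair on O3 would attack the central ketene carbon C9, and that O7 would close onto C8 with its own lone pair. It reasoned that no cyclic overlap would be needed for the ring to close, and that this should keep the barrier down. It expected that the trifluoromethyl group would make C9 even more electrophilic and ease the attack by O3, while it also thought that the same group would reduce the nucleophilic power of O7. The fluoromethyl group on C8 should help the closure at C8, and it should also weaken O3 as a donor somewhat. The forecaster concluded that these effects would roughly balance, and it guessed a barrier from that balance. The forecaster reasoned that C9-O3 would join the best nucleophile to the best electrophile, so this contact should be the tighter of the two at the transition state. O7-C8 was expected to stay long at that point. The forecaster judged that this uneven pair of bonds and a ring not yet puckered would put the transition state in the central region.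

The first question for the computed saddle point is the distance across each new bond. The optimised structure has a C9-O3 distance of 1.90 Å at the transition state. The forecast of 1.80 Å for C9-O3 is 0.10 Å shorter than the calculated value and counts as a hit. The same pair of atoms ends at a C9-O3 distance of 1.38 Å at the product end of the path. The other new bond stands at an O7-C8 distance of 2.27 Å at the transition state. The forecast of 2.20 Å for O7-C8 is 0.07 Å shorter than the calculated value and counts as a hit. Its end point is an O7-C8 distance of 1.44 Å at the product end of the path.

Next comes the bonding behind those distances. The bond orders are of Wiberg's kind, in the IAO basis and the charges are IAO charges, at B3LYP-D3(BJ)/def2-SVP. The two new contacts show C9-O3 with a bond order of 0.34 at the transition state and O7-C8 with a bond order of 0.12. The carbonyl of partner B shows C8-O3 with a bond order of 1.62. Partner A carries O7-C4 with a bond order of 1.62, C4-C10 with a bond order of 1.26 and C10-C9 with a bond order of 1.39. Its ketene oxygen has O5-C9 with a bond order of 2.02. C9-O3 has covered 33% of the way to its product bond order, and O7-C8 has covered 13% of the way to its product bond order. The two forming bonds have made 23% of their change in bond order on average. The blind forecast that the transition state would be central does not hold: this is an early transition state.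

Now the flow of charge between the two molecules. Partner B has given up 0.18 e of charge at the transition state, and partner A has taken up 0.18 e of charge at the transition state. The ketene carbon carries a charge of 0.53 e on C9 at the reactant end of the path and then a charge of 0.49 e on C9 at the transition state. The ketone oxygen carries a charge of -0.43 e on O3 at the reactant end of the path and then a charge of -0.37 e on O3 at the transition state. The ketone carbon carries a charge of 0.39 e on C8 at the reactant end of the path and then a charge of 0.43 e on C8 at the transition state. The acyl oxygen carries a charge of -0.43 e on O7 at the reactant end of the path and then a charge of -0.45 e on O7 at the transition state.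

What remains is the energy. The level is ωB97M-V/def2-TZVP//B3LYP-D3(BJ)/def2-SVP in the gas phase and the energies are given in electronic energy, unless something else is named; a barrier is counted from the separated molecules. Partner A needs 15.9 kcal/mol of electronic energy to distort partner A into its transition-state shape at B3LYP-D3(BJ)/def2-SVP in the gas phase. Partner B needs 2.8 kcal/mol of electronic energy to distort partner B into its transition-state shape at B3LYP-D3(BJ)/def2-SVP in the gas phase. The two partners meet with an electronic interaction energy of -22.9 kcal/mol between the two distorted partners at the transition state at B3LYP-D3(BJ)/def2-SVP in the gas phase. The whole step comes to a reaction energy of -28.2 kcal/mol in electronic energy between the separate, relaxed molecules of the two sides at ωB97M-V/def2-TZVP//B3LYP-D3(BJ)/def2-SVP in the gas phase. The climb comes out as a barrier of 2.0 kcal/mol in electronic energy above the separated molecules at ωB97M-V/def2-TZVP//B3LYP-D3(BJ)/def2-SVP in the gas phase. The blind forecast of 14.0 kcal/mol for the barrier in electronic energy above the separated molecules at ωB97M-V/def2-TZVP//B3LYP-D3(BJ)/def2-SVP in the gas phase lies 12.0 kcal/mol over the calculated value.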